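A: The forecaster's first thought was that the alkyne should be essentially unactivated.

B: Which alkyne? Let me see the step.

A: The step as drawn: `C(C#C)OC(=O)C1=C(Oc2ccc(-c3ccc(N)nc3)cc2[C@@H]1CC(=O)OC[C:4]#[CH:3])N.[N-:8]=[N+:7]=[N:5]Cc1ccc(cc1)F>>O=C(OC[c:4]1[n:8][n:7][n:5]([cH:3]1)Cc1ccc(F)cc1)C[C@@H]1C(C(=O)OCC#C)=C(Oc2c1cc(cc2)-c1cnc(N)cc1)N`

A: This is a cycloaddition of an azide to a terminal alkyne that gives the 1,4-triazole.

B: The substrate carries two terminal alkynes.

A: Yes. The labels C3 and C4 mark the one in the ester of the side chain, and the other stays unchanged in the product. Two bonds form, C3-N5 and C4-N8. The forecaster was shown the drawings, the changing bonds, the method and the questions, and no number.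

B: What did it make of the ester group?

A: The forecaster reasoned that an ester oxygen one methylene away from C4 would exert only a weak inductive pull. It reasoned that this oxygen would have no conjugation with the triple bond.

B: And the fluorobenzyl group on the azide?

A: The forecaster thought that its methylene would insulate the azide from the ring. Azide reactivity should barely change.

B: What barrier did that suggest?

A: The forecaster expected a barrier like that of a simple alkyl azide adding to a propargyl-type alkyne. It judged that the main cost would be bending the azide and the alkyne away from linearity. It expected that cost to be repaid only partly at the transition state.

B: What about the two forming bonds?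

A: The forecaster expected an early transition state for a strongly downhill reaction, with both forming bonds long. It expected modest asynchronicity. C3-N5 should be somewhat more advanced, at the terminal carbon. C4-N8 should be less advanced, at the carbon bearing the substituent.

B: How high is the barrier in the calculation?

A: Behind geometries and energies stands OrbMol v2, which is a neural network potential. The potential approximates ωB97M-V with def2-TZVPD. Geometries and energies both carry a correction from a small network taught on related steps at the potential's target DFT level. Gas-phase electronic energy is meant, counted from the partners' complex. This step carries a 21.4 kcal/mol barrier. The blind forecast of 21.0 kcal/mol for the barrier ended up 0.4 kcal/mol too low. The barrier starts from a single conformer and arrangement of the partners, and a lower one may exist.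

B: What energy separates the two sides?

A: The calculation places an energy change of -76.8 kcal/mol between the minima at either end.

B: What do the bonds look like at the saddle point?

A: GFN2-xTB gave charges and Wiberg bond orders. The forming bonds appear as C3-N5 with a bond order of 0.25 in the transition structure and C4-N8 with a bond order of 0.26. Beside them stand C3-C4 with a bond order of 2.59, N5-N7 with a bond order of 1.48 and N7-N8 with a bond order of 2.07.

B: And in the product?

A: The optimised structure has a C3-N5 length of 1.35 Å at the end of the path and a C4-N8 distance of 1.36 Å at the end of the path.

B: Back to the saddle point. What is the distance for C3-N5?

A: The computed structure shows C3-N5 measuring 2.17 Å at the transition state. The forecast of 2.13 Å for C3-N5 lay 0.04 Å too short.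

B: And at the other carbon?

A: There the transition state has C4-N8 measuring 2.14 Å in the transition state. The guess of 2.23 Å for C4-N8 turned out 0.09 Å too long.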